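`C/[N:8]=[N+:1](\C)[N-:7]C(=O)C(F)(F)F.c1ccc([C:2]#[CH:9])nc1`

The ring of atoms in which the bonds change has five members, N8, N1, N7, C9 and C2, and they come from two molecules: `C/[N:8]=[N+:1](\C)[N-:7]C(=O)C(F)(F)F.c1ccc([C:2]#[CH:9])nc1>>C[N:8]1[N:1](C)[N:7](C(=O)C(F)(F)F)[CH:9]=[C:2]1c1ccccn1`. As drawn, from left to right, this step is a 1,3-dipolar cycloaddition of an azimine to an alkyne.

The azimine, `C/[N:8]=[N+:1](\C)[N-:7]C(=O)C(F)(F)F`, is an open chain of three nitrogens. N8 carries a methyl group and is joined by a double bond to N1, the central nitrogen, which has a formal positive charge and a methyl group of its own. N7, at the other end of the chain, has a formal negative charge and carries a trifluoroacetyl group. The alkyne, `[CH:9]#[C:2]c1ccccn1`, has its triple bond at the end of the molecule: C9 holds a hydrogen, and C2 is attached to a pyridine ring at the carbon next to the ring nitrogen. On the product side stands one molecule, `C[N:8]1[C:2](c2ccccn2)=[CH:9][N:7](C(=O)C(F)(F)F)[N:1]1C`, a five-membered ring of three nitrogens and two carbons with no formal charges. N8-C2 forms between the carbon bearing the pyridine ring and the methyl end of the chain, and N7-C9 forms between the hydrogen-bearing carbon and the acylated end. N8-N1 drops to a single bond. C2-C9 is a double bond in the product.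

Throughout this class two molecules become one; a reaction energy here is the product side's energy less the reactant side's, taken between the separate, relaxed molecules of the two sides; energies, geometries and harmonic frequencies alike come from B3LYP-D3(BJ)/def2-SVP, gas phase. In electronic energy the reaction energy is -68.9 kcal/mol, with zero-point energy -64.8 kcal/mol: this step's correction comes to +4.1 kcal/mol. Zero-point energy is what vibrations hold even at absolute zero; where two molecules join, part of their translation and rotation turns into new vibrations, which add to the product side's zero-point energy. Whatever the class, over 22,029 computed steps in which two molecules become one, the largest with 28 non-hydrogen atoms, the corrections have their median at +4.5 kcal/mol; +3.4 kcal/mol to +5.6 kcal/mol holds four in five; a step of an unknown class can go by this: add 4.5 kcal/mol to its electronic reaction energy, give or take 1.1 kcal/mol. That count is mostly of cycloadditions, though, and a whole class of any kind can lie outside its margin. In this one class 413 steps are counted: median correction +4.1 kcal/mol, four fifths of them between +3.6 kcal/mol and +4.5 kcal/mol; this step's own correction lies inside that range. On a further step of the class the estimate of the reaction energy with zero-point energy is its electronic reaction energy plus 4.1 kcal/mol, give or take 0.5 kcal/mol (how far that range reaches from its median); the two margins come from how far the corrections scatter; the error of the level itself is in neither. For this step the coarser estimate is -64.4 kcal/mol, the computed value -64.8 kcal/mol: 0.4 kcal/mol away, inside the coarser rule's margin of 1.1 kcal/mol. With the class's median, -68.9 kcal/mol plus 4.1 kcal/mol, the estimate for this step, -64.8 kcal/mol, meets the computed value to the tenth; here the class's rule comes nearer. B3LYP-D3(BJ)/def2-SVP puts this step's electronic reaction energy too low: on the same geometries ωB97M-V/def2-TZVP gives -65.4 kcal/mol.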